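Two bonds have to be made in `CC[C:5]#[N+:3][CH2-:2].CCC[C:6](C)=[CH2:7]>>CCC[C@@:6]1(C)[C:5](CC)=[N:3][CH2:2][CH2:7]1`: C5-C6 and C2-C7. Nothing breaks outright in the drawing. C6-C7 drops to a single bond. As drawn, from left to right, this step is a 1,3-dipolar cycloaddition of a nitrile ylide to an alkene.

I read the atoms one by one. C2 is a methylene end with a formal negative charge, bonded to N3, which bears a formal positive charge. C5 carries the ethyl group and is triply bonded to N3. On the other molecule, C7 is the terminal methylene, and C6 carries a methyl group and a propyl group. So C2, N3 and C5 join C6 and C7 in a five-membered ring. In the product C6 has four carbon neighbours, and C5 keeps its ethyl group and has a double bond to N3. That settles the connectivity, and I move on to the energies.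

I take the saddle point and the minima on both sides from one optimisation at B3LYP-D3(BJ)/def2-SVP. The other two levels are single points on those geometries. My questions are plain. How high is the barrier at each level? Where does the reaction energy land at each? How far does each single point stand from the geometry's own level?

What follows is electronic energy at B3LYP-D3(BJ)/def2-SVP in the gas phase, with each barrier counted from the separated molecules, wherever nothing else is named.

I begin with the barrier, and I write down a barrier of 5.7 kcal/mol above the separated molecules, in electronic energy at B3LYP-D3(BJ)/def2-SVP in the gas phase. Now I keep every structure as it stands and change the level. The next single point gives a barrier of 8.1 kcal/mol above the separated molecules, in electronic energy at M06-2X/6-311+G(d,p)//B3LYP-D3(BJ)/def2-SVP in the gas phase. The last single point gives a barrier of 8.5 kcal/mol above the separated molecules, in electronic energy at ωB97M-V/def2-TZVP//B3LYP-D3(BJ)/def2-SVP in the gas phase.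

Now the far end of the path, where the ring is closed. I note a reaction energy of -69.9 kcal/mol between the separate, relaxed molecules of the two sides, in electronic energy at B3LYP-D3(BJ)/def2-SVP in the gas phase. Next to it I place a reaction energy of -75.4 kcal/mol between the separate, relaxed molecules of the two sides, in electronic energy at M06-2X/6-311+G(d,p)//B3LYP-D3(BJ)/def2-SVP in the gas phase. The third entry is a reaction energy of -76.9 kcal/mol between the separate, relaxed molecules of the two sides, in electronic energy at ωB97M-V/def2-TZVP//B3LYP-D3(BJ)/def2-SVP in the gas phase.

Back to the barrier, with the levels in the same order. How large is each shift, and which way does it go? Set against B3LYP-D3(BJ)/def2-SVP, M06-2X/6-311+G(d,p)//B3LYP-D3(BJ)/def2-SVP raises the barrier, counted from the separated molecules, by 2.4 kcal/mol; both barriers are in electronic energy in the gas phase. I take the remaining level in the same way: set against B3LYP-D3(BJ)/def2-SVP, ωB97M-V/def2-TZVP//B3LYP-D3(BJ)/def2-SVP raises the barrier, counted from the separated molecules, by 2.8 kcal/mol; both barriers are in electronic energy in the gas phase.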